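Oxygen-bridged bicycle, two ways to come apart. The drawing to keep in front of me: `CCC[C:3]1=[C:6](C#N)[C@@H:1]2O[C@H:9]1[CH:8]=[CH:7]2`. C1 and C9 are the two bridgehead carbons, each carrying one hydrogen, and the ring oxygen links them directly. Two two-carbon bridges run between them as well. One bridge is C3 and C6, joined by a double bond: the propyl group sits on C3, the cyano group on C6. C3 is bonded to C9, and C6 is bonded to C1. The other bridge is C7 and C8, also joined by a double bond, with one hydrogen on each carbon and no group at all. C7 is bonded to C1, and C8 to C9. So each bridgehead has one bond to the substituted bridge and one bond to the bare bridge, and these four bonds are the ones in question.

Now the fork. Either bridge can leave as an alkyne, and each time two bonds break. Bare bridge leaving: `CCC[C:3]1=[C:6](C#N)[C@@H:1]2O[C@H:9]1[CH:8]=[CH:7]2>>CCC[c:3]1[c:6](C#N)[cH:1]o[cH:9]1.[CH:7]#[CH:8]`. Here C1-C7 and C9-C8 break, C7 and C8 leave as the parent alkyne, and the propyl and cyano groups stay on C3 and C6 of the furan ring that remains. Substituted bridge leaving: `CCC[C:3]1=[C:6](C#N)[C@H:1]2O[C@@H:9]1[CH:8]=[CH:7]2>>CCC[C:3]#[C:6]C#N.o1[cH:1][cH:7][cH:8][cH:9]1`. Here C1-C6 and C9-C3 break, and C3 and C6 leave as an alkyne with the propyl group at one end and the cyano group at the other. The ring that remains is furan with no substituent, now holding C7 and C8. The atoms keep their labels in both drawings, and in each case the oxygen stays with C1 and C9. The reactants in the two drawings are mirror images, but the hand is arbitrary: either enantiomer can take either path.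

What would one expect from the structures alone? The forecaster reasoned that furan forms in both directions, so that the choice would have to come from the substituents on the departing alkyne. It argued that the cyano group on C6 would stabilise the charge or spin developing at that carbon, and that C1-C6 could therefore lengthen cheaply. The propyl group on C3 was thought to be neutral to mildly helpful. The forecaster reasoned that cleaving C1-C7 or C9-C8 would leave a bare vinylic center with nothing comparable to stabilise it. The departing cyanoalkyne should also carry part of its conjugation into the transition structure, while the parent alkyne should have none to offer. The forecaster expected that loss of the substituted bridge would have the clearly lower barrier. It also guessed a size for that gap.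

One convention before any numbers: energies are given in electronic energy at ωB97M-V/def2-TZVP//B3LYP-D3(BJ)/def2-SVP in the gas phase, unless something else is named, and a barrier is counted from the reactant at its lowest located minimum. The blind forecast that the loss of more substituted bridge path would have the lower barrier holds: the barrier in electronic energy above the reactant at its lowest located minimum at ωB97M-V/def2-TZVP//B3LYP-D3(BJ)/def2-SVP in the gas phase on the loss of more substituted bridge path, 39.6 kcal/mol, is lower than that on the loss of less substituted bridge path, 43.5 kcal/mol. As for the size of the separation, the blind forecast of 5.0 kcal/mol for the gap by which the loss of more substituted bridge path would lie below the other, both barriers taken in electronic energy above the reactant at its lowest located minimum at ωB97M-V/def2-TZVP//B3LYP-D3(BJ)/def2-SVP in the gas phase, came out 1.1 kcal/mol too large, which counts as a hit. In the calculation, the barrier in electronic energy above the reactant at its lowest located minimum at ωB97M-V/def2-TZVP//B3LYP-D3(BJ)/def2-SVP in the gas phase of the loss of less substituted bridge path lies 3.9 kcal/mol above that of the loss of more substituted bridge path. The loss of more substituted bridge path is favoured over the loss of less substituted bridge path, of the paths computed.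

Next, the transition states, one at a time. A note on the measure: bond orders are Wiberg bond orders in the IAO basis, at B3LYP-D3(BJ)/def2-SVP. With the bare bridge leaving, C1-C7 has made 57% of its change in bond order at the transition state of the loss of less substituted bridge path, and C9-C8 has made 64% of its change in bond order. On average the two breaking bonds stand at 60% of their change in bond order. Along this path, the transition state of the loss of less substituted bridge path is late, and the computed structure has a synchronicity of 0.94 at the transition state of the loss of less substituted bridge path.

With the substituted bridge leaving, C1-C6 has made 69% of its change in bond order at the transition state of the loss of more substituted bridge path, and C9-C3 has made 50% of its change in bond order. At the transition state of the loss of more substituted bridge path, C1-C6 is further along than C9-C3. On average the two breaking bonds stand at 60% of their change in bond order at the transition state of the loss of more substituted bridge path. For its position on the path, the transition state of the loss of more substituted bridge path is central, and the optimised structure has a synchronicity of 0.85 at the transition state of the loss of more substituted bridge path.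

Side by side, two questions. How far have the breaking bonds come on each path? The mean share of their change in bond order that the two breaking bonds have made at the transition state of the loss of more substituted bridge path, 60%, and that at the transition state of the loss of less substituted bridge path, 60%, are about the same. How evenly do the two bonds go? The synchronicity at the transition state of the loss of more substituted bridge path, 0.85, is smaller than that at the transition state of the loss of less substituted bridge path, 0.94.

The separated products next. The reaction energy in electronic energy between the separate, relaxed molecules of the two sides at ωB97M-V/def2-TZVP//B3LYP-D3(BJ)/def2-SVP in the gas phase on the loss of more substituted bridge path, 16.1 kcal/mol, is lower than that on the loss of less substituted bridge path, 18.1 kcal/mol. One last look at the barriers: the barrier in electronic energy above the reactant at its lowest located minimum at B3LYP-D3(BJ)/def2-SVP in the gas phase on the loss of more substituted bridge path, 31.9 kcal/mol, is lower than that on the loss of less substituted bridge path, 38.4 kcal/mol.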